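In `CC(=O)[C:9]#[N+:8][O-:5].C[C:6]#[C:4]CO>>CC(=O)[c:9]1[n:8][o:5][c:6](C)[c:4]1CO` the bonds C9-C4 and O5-C6 have to be made, and what has to be given up is bond order in C9-N8 and C4-C6, both triple bonds as drawn; neither pair of atoms comes apart. The step drawn here, read from left to right, is a 1,3-dipolar cycloaddition of a nitrile oxide to an alkyne. The nitrile oxide `CC(=O)[C:9]#[N+:8][O-:5]` is an unbranched chain of three atoms, C9, N8 and O5. C9 carries an acetyl group and is triply bonded to N8, which bears a formal positive charge. O5 is singly bonded to N8, bears a formal negative charge and has no other neighbour. The alkyne `C[C:6]#[C:4]CO` has a triple bond between two carbons that carry no hydrogen: C6 carries a methyl group and C4 a hydroxymethyl group. The two alkyne carbons are different, so two ways of joining the partners can be drawn. The reaction as written links C9, the carbon with the acetyl group, to C4, the carbon with the hydroxymethyl group, and links the terminal oxygen O5 to C6, the carbon with the methyl group. At the saddle point the reacting atoms form a ring of five atoms: C9, N8, O5, C6 and C4. The product `CC(=O)[c:9]1[n:8][o:5][c:6](C)[c:4]1CO` contains a new five-membered isoxazole ring, and the formal charges on N8 and O5 are gone. In a Kekulé drawing of that ring, C9-N8 drops to a double bond and C4-C6 drops to a double bond. The acetyl, hydroxymethyl and methyl groups now stand on the ring carbons C9, C4 and C6. Electronic energies in the gas phase, barriers from the separated molecules; both levels on geometries from B3LYP-D3(BJ)/def2-SVP. This step's barrier reads 10.5 kcal/mol at B3LYP/def2-SVP and 3.7 kcal/mol at B3LYP-D3(BJ)/def2-SVP, a move by -6.8 kcal/mol. For that change the class's median is -6.8 kcal/mol over 111 steps computed alike; eight of ten lie between -8.5 kcal/mol and -5.2 kcal/mol; this step lies inside that span. For a next step of this class computed alike: add the class's median to the barrier at B3LYP/def2-SVP and allow for 1.7 kcal/mol: in eight of ten or more of these steps the sum lay that near the barrier at B3LYP-D3(BJ)/def2-SVP. On this step itself 10.5 kcal/mol with the median added gives 3.7 kcal/mol, 0.0 kcal/mol from the 3.7 kcal/mol at B3LYP-D3(BJ)/def2-SVP: within that allowance; with nothing added the two barriers lie 6.8 kcal/mol apart; this step is itself among the 111 steps counted.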